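Which groups sit on or next to the reacting atoms? The reaction is drawn as `C[C@H:4](OC(F)(F)F)[C:7](=O)[CH:2]=[N+:8]=[N-:1]>>C[C@H:4](OC(F)(F)F)[CH:2]=[C:7]=O.[N:8]#[N:1]`. The carbonyl carbon C7 is bonded to two carbons. One is C4, a stereocentre that bears a methyl group, a hydrogen and a trifluoromethoxy group. The other is C2, which bears a hydrogen and the diazo group, with the formal positive charge on N8 and the formal negative charge on the terminal N1.

The step drawn here, read from left to right, is a Wolff rearrangement.

What are the molecules on the two sides? The left side holds one molecule, the diazo ketone `C[C@H](OC(F)(F)F)C(=O)C=[N+]=[N-]`. The right side holds two: the ketene `C[C@@H](C=C=O)OC(F)(F)F` and dinitrogen `N#N`.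

Which bonds are new and which are gone? C4 passes from C7 to C2: C4-C7 breaks and C4-C2 forms as a new bond. C2-N8 breaks as well, and the two nitrogens leave as a separate molecule. C7-C2 rises to a double bond, and N8-N1 rises to a triple bond.

What stands at the reacting atoms on the right side? C7 has two neighbours, C2 and its oxygen, each joined to it by a double bond. C2 bears C4 and a hydrogen. N8 and N1 carry no formal charge there.

All energies are electronic energies in the gas phase; both levels are run on one set of geometries, from B3LYP-D3(BJ)/def2-SVP; each reaction energy is taken between the separate, relaxed molecules of the two sides. This step's reaction energy reads -32.5 kcal/mol at M06-2X/def2-TZVP and -34.3 kcal/mol at ωB97M-V/def2-TZVP: the reaction energy shifts by -1.8 kcal/mol. Within the class, over 110 counted steps, the median shift is -1.4 kcal/mol and eight of ten fall between -1.6 kcal/mol and -1.2 kcal/mol; among those counted, this step lies under that span. For a further step in this class, the reaction energy at ωB97M-V/def2-TZVP is estimated as the one at M06-2X/def2-TZVP less 1.4 kcal/mol, give or take 0.2 kcal/mol, that span's farthest reach from its median; what the margin covers is the shift's spread among the counted steps, not the error of either level. Applied to this step, the rule turns -32.5 kcal/mol into -33.9 kcal/mol (less 1.4 kcal/mol); at ωB97M-V/def2-TZVP the calculation gives -34.3 kcal/mol, a gap of 0.4 kcal/mol, outside the margin.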